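What stays the same in both reactions is the ring and what becomes of it, drawn for the 2-pyridyl member as `CO[C:1]1=[C:4](c2ccccn2)[CH2:2][S:6](=O)(=O)[CH2:9]1>>CO[C:1]([C:4](c1ccccn1)=[CH2:2])=[CH2:9].O=[S:6]=O`. Each reactant has a five-membered ring that holds one sulfur atom bearing two oxygens, with one double bond between ring carbons. A methoxy group stands on C1 in both. C2-S6 and C9-S6 break, sulfur dioxide leaves, and an open-chain diene remains: C2-C4 rises to a double bond, C1-C9 rises to a double bond and C4-C1 drops to a single bond.

One group differs, the one on C4. It is 2-pyridyl in the reactant `CO[C:1]1=[C:4](c2ccccn2)[CH2:2][S:6](=O)(=O)[CH2:9]1` and isopropoxy in `CO[C:1]1=[C:4](OC(C)C)[CH2:2][S:6](=O)(=O)[CH2:9]1`. C4 keeps all its neighbours, and the group stays bound to it from start to end. C4 is bound to C2, one of the two carbons that part from S6; the other, C9, is bound to C1. The change sits next to an atom that loses a bond, on one side of the ring.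

What does this exchange do to the barrier? Does it reach both carbon-sulfur bonds at the transition state, or one of them? The setting, unless another is named: electronic energy, ωB97M-V/def2-TZVP//B3LYP-D3(BJ)/def2-SVP, the gas phase, with a barrier measured from the reactant at its lowest located minimum. For the exchange at C4, going from the isopropoxy member to the 2-pyridyl member raises the barrier in electronic energy above the reactant at its lowest located minimum at ωB97M-V/def2-TZVP//B3LYP-D3(BJ)/def2-SVP in the gas phase by 1.8 kcal/mol, from 32.4 kcal/mol to 34.2 kcal/mol.

The transition states come next, and the bond beside the changed group is the one to look at: C2-S6. C2-S6 at the transition state of the 2-pyridyl member, 2.41 Å, is longer than that bond at the transition state of the isopropoxy member, 2.05 Å. By bond order is meant the Wiberg bond order in the IAO basis, at B3LYP-D3(BJ)/def2-SVP. On that scale, the share of its change in bond order that C2-S6 has made at the transition state of the 2-pyridyl member, 61%, is larger than that at the transition state of the isopropoxy member, 33%. Then comes C9-S6, the bond on the carbon bound to C1. C9-S6 at the transition state of the isopropoxy member, 2.37 Å, is longer than that bond at the transition state of the 2-pyridyl member, 2.13 Å, and the share of its change in bond order that C9-S6 has made at the transition state of the 2-pyridyl member, 42%, is smaller than that at the transition state of the isopropoxy member, 57%.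

Read on its own, each transition state has two distances to compare. In one of them, C2-S6 at the transition state of the 2-pyridyl member, 2.41 Å, is longer than C9-S6, 2.13 Å. In the other, C2-S6 at the transition state of the isopropoxy member, 2.05 Å, is shorter than C9-S6, 2.37 Å, and at the transition state of the isopropoxy member, C2-S6 is less advanced than C9-S6. Along the path, the transition state is central in both members. At the end of the step, the reaction energy in electronic energy between the separate, relaxed molecules of the two sides at ωB97M-V/def2-TZVP//B3LYP-D3(BJ)/def2-SVP in the gas phase for the isopropoxy member, 11.2 kcal/mol, is lower than that for the 2-pyridyl member, 17.5 kcal/mol.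

Does the C2-S6 distance at the transition state go along with the barrier here?

In this pair the lower barrier in electronic energy above the reactant at its lowest located minimum at ωB97M-V/def2-TZVP//B3LYP-D3(BJ)/def2-SVP in the gas phase goes with the shorter C2-S6 distance at the transition state.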